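In `[CH:1]#[N+:2][CH2-:8].C/[CH:3]=[N:5]/C>>C[C@H:3]1[CH:1]=[N:2][CH2:8][N:5]1C` the imine has a methyl group on C3 and another on N5, and C3 also bears one hydrogen; on the ylide, C1 bears one hydrogen and C8 bears two. As drawn, from left to right, this step is a 1,3-dipolar cycloaddition of a nitrile ylide to an imine. The ylide `[CH:1]#[N+:2][CH2-:8]` is a chain of three atoms, C1, N2 and C8, with a triple bond from C1 to N2, a formal plus charge on N2 and a formal minus charge on C8. The imine `C/[CH:3]=[N:5]/C` has its double bond at C3-N5. The product `C[C@H:3]1[CH:1]=[N:2][CH2:8][N:5]1C` is a neutral five-membered ring of two nitrogens and three carbons. Two bonds form: C1-C3 joins the ylide's carbon end to the imine carbon, and C8-N5 joins its methylene end to the imine nitrogen. C3-N5 drops to a single bond, and the triple bond at C1 is a double bond in the product. No atom leaves either molecule. C3 carries four different groups in the product, which is drawn as one mirror form. The energies are electronic, in the gas phase; both levels are run on one set of geometries, from B3LYP-D3(BJ)/def2-SVP; a reaction energy is the difference between the separate, relaxed molecules of the two sides. From B3LYP/def2-SVP to B3LYP-D3(BJ)/def2-SVP this step's reaction energy goes from -54.0 kcal/mol to -59.9 kcal/mol, a shift of -5.9 kcal/mol. In this class, with 45 steps counted, the same change of level shifts the reaction energy by -6.8 kcal/mol in the median, by -8.8 kcal/mol to -5.6 kcal/mol in eight of ten; this step is among those counted and lies inside that span. Given a further step of the class, take 6.8 kcal/mol off its reaction energy at B3LYP/def2-SVP to estimate the one at B3LYP-D3(BJ)/def2-SVP; the margin is 2.0 kcal/mol, that span's farthest reach from its median; the margin is on the shift between the two levels alone, not on how accurate either level is. Applied to this step, the rule turns -54.0 kcal/mol into -60.8 kcal/mol (less 6.8 kcal/mol), where B3LYP-D3(BJ)/def2-SVP gives -59.9 kcal/mol, a gap of 0.9 kcal/mol, inside the margin.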